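`O=C1OC[CH2:5][NH:3]1`

Let us take this one slowly, and you keep your eyes on a single carbon. Three bonds are at stake: C5-H5a breaks, C5-H5b breaks, and H5a-H5b forms. All of it happens at one atom of a five-membered ring.

Here is the starting molecule with its labels: `O=C1OC[CH2:5][NH:3]1`. You see a ring that holds a carbonyl carbon flanked by a ring oxygen and by N3. C5 is the methylene carbon bonded to N3, and it carries H5b and H5a. Its other ring neighbour is the second methylene carbon, the one that is bonded to the ring oxygen.

What comes out? One product is dihydrogen, `[H][H]`, made of the two hydrogens that C5 gives up. The other is the ring that stays behind, `O=C1OC[C-:5]=[NH+:3]1`. In that drawing C5 has no hydrogen left and bears a formal negative charge, N3 bears a formal positive charge, and N3-C5 rises to a double bond.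

Which atoms take part in the reacting ring? Only three: C5, H5b and H5a. Both hydrogens leave from the same carbon and bond to each other.

That leaves you with questions that the drawing cannot settle. Where along the path does the transition state lie? How high is it? And how do the three bonds stand at the points on the way?

Two conventions before any number. For everything on bonds, charges are IAO charges and bond orders are Wiberg bond orders in the IAO basis. For the energies, what follows is electronic energy at B3LYP-D3(BJ)/def2-SVP in the gas phase wherever nothing else is named, with each barrier counted from the minimum at the reactant end of the path.

Now walk the path from the reactant end. Look at the three distances around C5, and ask yourself where each hydrogen stands. The calculation finds that at 23% of the stretch of the path in which the bonds change the electronic energy at B3LYP-D3(BJ)/def2-SVP in the gas phase is 78.0 kcal/mol above the minimum at the reactant end of the path, with H5a-H5b at 1.16 Å (bond order 0.15), C5-H5a at 1.65 Å (0.67), C5-H5b at 1.14 Å (0.78).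

Where is the top? According to the calculation, the transition state comes at 36% of the stretch of the path in which the bonds change. Does that count as near the reactant side or near the product side? Judged by how far the bond changes have come, the transition state is early. Is there any pause on the way, any second act? The calculation says that the path has a single stage.

What of the bonds at the top? For one pair there is an answer: C5-H5b and H5a-H5b are about equally far along at the transition state.

How high is the top, then? The calculation gives a barrier of 82.3 kcal/mol in electronic energy above the minimum at the reactant end of the path at B3LYP-D3(BJ)/def2-SVP in the gas phase. With the energy taken again on the same geometry, it gives a barrier of 86.4 kcal/mol in electronic energy above the minimum at the reactant end of the path at ωB97M-V/def2-TZVP//B3LYP-D3(BJ)/def2-SVP in the gas phase.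

Now go past the top and look at the same three distances once again. Ask whether the two hydrogens already look like a molecule of their own, and how much C5 still holds of them. The calculation finds that at 73% of the stretch of the path in which the bonds change the electronic energy at B3LYP-D3(BJ)/def2-SVP in the gas phase is 72.4 kcal/mol above the minimum at the reactant end of the path, with H5a-H5b at 0.77 Å (bond order 0.82), C5-H5a at 2.25 Å (0.13), C5-H5b at 1.68 Å (0.16).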